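`CC(=O)N(C)[C:4]1=[CH:2][C:1](=[O:3])[C:7](=[O:10])[O:6]1>>CC(=O)N(C)[C:4]([CH:2]=[C:1]=[O:3])=[O:6].[C-:7]#[O+:10]`

`C[Si](C)(C)[C:4]1=[CH:2][C:1](=[O:3])[C:7](=[O:10])[O:6]1>>C[Si](C)(C)[C:4]([CH:2]=[C:1]=[O:3])=[O:6].[C-:7]#[O+:10]`

The two reactions drawn here belong to one class: read from left to right, each is a loss of carbon monoxide from a furan-2,3-dione to an alpha-oxoketene.

The acetyl(methyl)amino member and the trimethylsilyl member start from the same core, a five-membered ring of four carbon atoms and one oxygen atom. Around that ring, O6 is bonded to C4, C4 is double-bonded to C2, C2 is bonded to C1, C1 to C7, and C7 back to O6; C1 carries the carbonyl oxygen O3 and C7 the carbonyl oxygen O10, so the two carbonyl carbons stand side by side. In both members the bonds O6-C7 and C7-C1 break, and no bond forms between atoms that were apart. C7 leaves the ring with O10 as carbon monoxide, and C7-O10 rises to a triple bond. In the remaining chain, O6-C4 rises to a double bond, C2-C4 drops to a single bond and C1-C2 rises to a double bond, with O3 still double-bonded to C1. The products of each member are carbon monoxide and an open-chain alpha-oxoketene. The one group changed sits on C4: an acetyl(methyl)amino group, attached through its nitrogen, in the acetyl(methyl)amino member, and a trimethylsilyl group, attached through its silicon, in the trimethylsilyl member. C4 is an end of neither breaking bond; it is next to O6, which is an end of O6-C7, and the group stays on C4 in the product.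

Either member's barrier starts from the reactant at its lowest located minimum; electronic energy and the gas phase apply to every barrier here; two barriers that lie 1.0 kcal/mol or less apart count as too close to call; each structure is the one optimised at B3LYP-D3(BJ)/def2-SVP, whatever the level of its energy.

At M06-2X/def2-TZVP the barrier is 24.1 kcal/mol for the acetyl(methyl)amino member and 31.9 kcal/mol for the trimethylsilyl member: the acetyl(methyl)amino member has the lower barrier, by 7.8 kcal/mol.

For the acetyl(methyl)amino member the barrier at ωB97M-V/def2-TZVP is 22.9 kcal/mol, for the trimethylsilyl member it is 31.2 kcal/mol; the acetyl(methyl)amino member's is the lower by 8.3 kcal/mol.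

The barriers move by -1.2 kcal/mol for the acetyl(methyl)amino member and by -0.7 kcal/mol for the trimethylsilyl member between M06-2X/def2-TZVP and ωB97M-V/def2-TZVP; with its sign, as the trimethylsilyl member's barrier less the acetyl(methyl)amino member's, the gap reads +7.8 kcal/mol and then +8.3 kcal/mol: a move of 0.5 kcal/mol.

For the 391 pairs counted in this class, which 284 reactions make up, the same change of level moves a barrier by 1.2 kcal/mol in the median and a pair's gap by 0.2 kcal/mol, sizes without sign; eight of ten gaps move by 0.6 kcal/mol or less; 226 of the pairs have a gap that is called at M06-2X/def2-TZVP: at ωB97M-V/def2-TZVP the order is kept in 213 of these, turned round in none and too close to call in 13; this pair is among those counted.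

For a further pair of this class, carry the gap over from M06-2X/def2-TZVP to ωB97M-V/def2-TZVP unchanged and allow 0.6 kcal/mol, which covers eight cases of ten; a barrier by itself moves by 1.2 kcal/mol in the median, at least twice as far as a gap (0.2 kcal/mol); none of these numbers says how accurate either level is.

With 0.5 kcal/mol, the move of this pair's gap lies within the allowance of 0.6 kcal/mol; the order of the two holds, with the acetyl(methyl)amino member the lower at M06-2X/def2-TZVP as at ωB97M-V/def2-TZVP.

How often such an estimate holds was counted on some computed cases of the class; for further cases it may hold less often.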